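Student: Looking at `C1C[C:6](=[O+:2][O-:4])C1.C1CC1C[SH:1]>>C1C[C:6]([O:2][OH:4])([S:1]CC2CC2)C1`, which bonds have to be made and which have to be broken?

Tutor: Two bonds have to be made, C6-S1 and O4-H1, and one has to be broken, S1-H1. As drawn, from left to right, this step is an addition of the S-H bond of a single thiol molecule across a carbonyl oxide, computed in the gas phase. Take the left side one molecule at a time. The carbonyl oxide is `[O-:4][O+:2]=[C:6]1CCC1`: a four-membered carbon ring in which the ring atom C6 carries a double bond to O2, and O2 is bonded in turn to the terminal oxygen O4. The formal charges stand on the two oxygens, plus on O2 and minus on O4. The thiol is `[SH:1]CC1CC1`: S1 bears H1 on one side and, on the other, a methylene group attached to a three-membered carbon ring. On the right stands one molecule, `[OH:4][O:2][C:6]1([S:1]CC2CC2)CCC1`, with no formal charges. H1 passes from S1 to O4, which makes O2 and O4 a hydroperoxide group. C6-O2 drops to a single bond. C6 now bears two heteroatoms, O2 of that group and S1, which has become a sulfide sulfur between C6 and the methylene group.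

A reaction energy is the difference between the separate, relaxed molecules of the two sides; one set of geometries, optimised at B3LYP-D3(BJ)/def2-SVP, serves both levels; electronic energies in the gas phase are used throughout. At M06-2X/def2-TZVP this step's reaction energy is -51.4 kcal/mol; at ωB97M-V/def2-TZVP it is -50.2 kcal/mol; that is a shift of +1.2 kcal/mol. Over 92 counted steps of this class, the shift has a median of +0.9 kcal/mol, eight of ten from +0.7 kcal/mol to +1.2 kcal/mol; this step is not among those counted; it lies at the upper end of that span. For a further step in this class, the class's rule gives that step's reaction energy at ωB97M-V/def2-TZVP as the one at M06-2X/def2-TZVP plus 0.9 kcal/mol, usually to within 0.3 kcal/mol, that span's farthest reach from its median; it is the shift's spread that the margin measures: how near either level comes to the true value is another matter. On this step: -51.4 kcal/mol plus 0.9 kcal/mol gives -50.5 kcal/mol; the value computed at ωB97M-V/def2-TZVP is -50.2 kcal/mol, 0.3 kcal/mol away, inside the margin; without the median shift the two values lie 1.2 kcal/mol apart.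

How often such an estimate holds was counted on some computed cases of the class; for further cases it may hold less often.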